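Two molecules meet in this step: the anion `C[O-:4]`, whose negative charge is drawn on O4, and `CC1(C)[CH2:3][O:9]1`, a three-membered ring of one oxygen and two carbons. One ring carbon bears two methyl groups. The other is C3, a methylene carbon bonded to the ring oxygen O9. In the product `C[O:4][CH2:3]C(C)(C)[O-:9]` the O4-C3 bond forms and the C3-O9 bond breaks, and the formal charge is drawn on O9.

How high a barrier would one guess from these structures alone? The forecaster reasoned that opening the ring provides a driving force. It reasoned that the charge of the nucleophile is spread out at the transition state while the leaving oxygen is not yet stabilised. The continuum was expected to stabilise the small localised anion more than the transition state, so the forecaster expected a climb above a bare gas-phase estimate.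

What would the reaction energy be? The forecaster expected the release of the ring to be partly cancelled. It thought that the tertiary alkoxide is a less stable anion than the starting one, and that the continuum should stabilise it less well.

An energy needs its convention: barriers are counted from the separated molecules; the geometries were optimised in that medium too; unless something else is named they are given in electronic energy, in a conductor-like polarizable continuum model of methanol, at ωB97M-V/def2-TZVP//B3LYP-D3(BJ)/ma-def2-SVP (with p functions on hydrogen).

What does the climb amount to? For the attack on C3 the calculation gives a 10.6 kcal/mol barrier in electronic energy above the separated molecules at ωB97M-V/def2-TZVP//B3LYP-D3(BJ)/ma-def2-SVP (with p functions on hydrogen) in a conductor-like polarizable continuum model of methanol. On that height: the blind forecast of 20.0 kcal/mol for the barrier in electronic energy above the separated molecules at ωB97M-V/def2-TZVP//B3LYP-D3(BJ)/ma-def2-SVP (with p functions on hydrogen) in a conductor-like polarizable continuum model of methanol came out 9.4 kcal/mol too high.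

Where does the product end up? The two sides are joined by a reaction energy in electronic energy between the separate, relaxed molecules of the two sides at ωB97M-V/def2-TZVP//B3LYP-D3(BJ)/ma-def2-SVP (with p functions on hydrogen) in a conductor-like polarizable continuum model of methanol that comes to -27.7 kcal/mol. The blind forecast of -12.0 kcal/mol for the reaction energy in electronic energy between the separate, relaxed molecules of the two sides at ωB97M-V/def2-TZVP//B3LYP-D3(BJ)/ma-def2-SVP (with p functions on hydrogen) in a conductor-like polarizable continuum model of methanol came out 15.7 kcal/mol too high.

What changes with the starting point of the count? The two partners can first form a complex, and from there the same saddle point stands as a 14.2 kcal/mol barrier in electronic energy above the complex of the two partners at ωB97M-V/def2-TZVP//B3LYP-D3(BJ)/ma-def2-SVP (with p functions on hydrogen) in a conductor-like polarizable continuum model of methanol.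

What do other levels make of the same geometries? Set side by side, the barrier in electronic energy above the separated molecules in a conductor-like polarizable continuum model of methanol, always with the saddle point and the minima on both sides as optimised at B3LYP-D3(BJ)/ma-def2-SVP (with p functions on hydrogen), comes to 11.2 kcal/mol at B3LYP-D3(BJ)/ma-def2-SVP (with p functions on hydrogen), 8.3 kcal/mol at B3LYP-D3(BJ)/def2-TZVP, 10.6 kcal/mol at PBE0-D3(BJ)/def2-TZVP, 12.4 kcal/mol at ωB97X-D/def2-TZVP and 10.6 kcal/mol at ωB97M-V/def2-TZVP.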